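`CC(=O)[CH:2]=[N+:7]=[N-:8].C[CH:5]=[S:6]`

Five reacting atoms, C2, N7, N8, C5 and S6, form the ring at the saddle point of this step, and the reaction as drawn is `CC(=O)[CH:2]=[N+:7]=[N-:8].C[CH:5]=[S:6]>>CC(=O)[C@H:2]1[N:7]=[N:8][C@H:5](C)[S:6]1`. As drawn, from left to right, this step is a 1,3-dipolar cycloaddition of a diazo compound to a thiocarbonyl group. The diazo compound `CC(=O)[CH:2]=[N+:7]=[N-:8]` has an acetyl group and one hydrogen on C2, which is double-bonded to N7; N7 carries the formal plus charge, and the terminal N8 carries the formal minus charge. The thiocarbonyl partner `C[CH:5]=[S:6]` has a methyl group and one hydrogen on C5, which is double-bonded to S6. Two bonds form: C2-S6 and N8-C5. C2-N7 drops to a single bond, and S6-C5 drops to a single bond. The product `CC(=O)[C@H:2]1[N:7]=[N:8][C@H:5](C)[S:6]1` is a neutral ring in which S6 links C2 and C5, while the two nitrogens, N7 and N8, bridge the same two carbons through their double bond. The two barriers are taken from the separated molecules; one level serves throughout, B3LYP-D3(BJ)/def2-SVP, for geometries and harmonic frequencies too; free energies are for ideal gases at 1 atm each, 298.15 K; in this class two molecules meet at the saddle point. A Gibbs free energy of activation adds to the electronic barrier the changes in zero-point energy, thermal enthalpy and, times minus the temperature, entropy. In free energy the barrier of this step reads 18.9 kcal/mol, in electronic energy 4.8 kcal/mol: they differ by the correction, +14.1 kcal/mol. Taken alone the entropy term amounts to +13.2 kcal/mol; joining two freely moving molecules into one unit at the saddle point trades translation and rotation for vibration. Over 44 counted steps of the class: a median correction of +14.4 kcal/mol, +13.7 kcal/mol to +14.9 kcal/mol for four in five; this step's correction lies inside that range. For a further step of the class: its electronic barrier plus 14.4 kcal/mol, margin 0.7 kcal/mol: enough in at least four of five counted steps. This step's own sum, 19.2 kcal/mol, misses the computed 18.9 kcal/mol by 0.3 kcal/mol: inside the margin.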